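`N#C[C:8]([CH:4]=[CH2:7])=[CH2:9].C1CC1[CH:5]=[O:1]`

I start with the ring of six reacting atoms: O1, C5, C7, C4, C8, C9. The diene `N#C[C:8]([CH:4]=[CH2:7])=[CH2:9]` brings C7, C4, C8 and C9, with the cyano group on C8. The aldehyde `C1CC1[CH:5]=[O:1]` brings C5 and O1, with the cyclopropyl ring on C5. I go round the ring. C7-C5 forms. C9-O1 forms. C4-C8 rises to a double bond. C7-C4 drops to a single bond. C8-C9 drops to a single bond. C5-O1 drops to a single bond. The product is `N#CC1=CC[C@@H](C2CC2)OC1`. The transition state is exo.

Now my questions. How high is the barrier? Which kind of energy do I mean by that? From where do I count?

I fix a convention before anything else: barriers are counted from the separated molecules; unless something else is named they are given in electronic energy, in the gas phase, at ωB97M-V/def2-TZVP//B3LYP-D3(BJ)/def2-SVP. With that settled, the saddle point stands at a 28.4 kcal/mol barrier in electronic energy above the separated molecules at ωB97M-V/def2-TZVP//B3LYP-D3(BJ)/def2-SVP in the gas phase.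

I move on through the kinds of energy. Zero-point energy is the vibrational energy that a molecule keeps even in its lowest state. With it included I have a 30.1 kcal/mol barrier in electronic energy with zero-point energy above the separated molecules at ωB97M-V/def2-TZVP//B3LYP-D3(BJ)/def2-SVP in the gas phase. Enthalpy is the next stop, and the calculation finds a 29.2 kcal/mol barrier in enthalpy above the separated molecules at ωB97M-V/def2-TZVP//B3LYP-D3(BJ)/def2-SVP in the gas phase. Then free energy. Here the same saddle point carries a 43.1 kcal/mol barrier in free energy (harmonic, 1 atm) above the separated molecules at ωB97M-V/def2-TZVP//B3LYP-D3(BJ)/def2-SVP in the gas phase. How are the low modes treated? Handled the other way, they lead to a 43.8 kcal/mol barrier in free energy (low modes after Grimme, 1 atm) above the separated molecules at ωB97M-V/def2-TZVP//B3LYP-D3(BJ)/def2-SVP in the gas phase. What about the standard state? Changing it in the harmonic treatment leaves me with a 41.2 kcal/mol barrier in free energy (harmonic, 1 M) above the separated molecules at ωB97M-V/def2-TZVP//B3LYP-D3(BJ)/def2-SVP in the gas phase.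

One saddle point, several numbers so far. I keep them apart by name.

Now the starting point of the count. From where else can I count? Counted from the complex of the two partners, the computed value is a 29.9 kcal/mol barrier in electronic energy above the complex of the two partners at ωB97M-V/def2-TZVP//B3LYP-D3(BJ)/def2-SVP in the gas phase. In free energy the complex as zero yields a 34.7 kcal/mol barrier in free energy (harmonic, 1 atm) above the complex of the two partners at ωB97M-V/def2-TZVP//B3LYP-D3(BJ)/def2-SVP in the gas phase. How far apart do the two zeros lie at the level of the geometry itself? There, counted from the complex of the two partners the barrier in electronic energy at B3LYP-D3(BJ)/def2-SVP in the gas phase is 2.8 kcal/mol higher than counted from the separated molecules. The depth of the complex is no sharp number here: in a double-zeta basis close partners borrow each other's basis functions, and that lowers both the complex and the transition state by a few kcal/mol against the separated molecules.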